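What the forecaster could see in this case were the structures, the bonds that change, the level and the medium; what it could not see was any number of the calculation. The reaction as drawn is `c12cc(OC)c(-c3cnco3)cc1c(c(-c1ccccc1)[nH]2)[CH:11]=[O:3].[C:2](=O)([C@@H]1CCC[N:4]1/[CH:1]=[CH:9]/C)[OH:5]>>c1cc(ccc1)-c1[nH]c2cc(OC)c(-c3ocnc3)cc2c1[C@@H:11]([C@H:9](/[CH:1]=[N+:4]1\[C@H]([C:2]([O-:5])=O)CCC1)C)[OH:3]`. What happens here is an addition of a proline enamine to an aldehyde. In the substrate C11 is the formyl carbon, doubly bonded to O3. In the propanal proline enamine C9 and C1 share a double bond, N4 sits on C1, and H5 sits on O5 of the carboxylic acid group. Two bonds form, C11-C9 and O3-H5, and H5-O5 breaks. C1-C9 becomes a single bond, N4-C1 becomes double, and C11-O3 becomes single. In the product N4 carries a positive formal charge and O5 a negative one.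

The forecaster reasoned that C9 would attack C11 while H5 would pass from O5 to O3. It judged that a bare alkoxide could not survive next to an iminium, so that the proton transfer would have to accompany the bond formation. The forecaster thought the aldehyde a poor electrophile. The forecaster reasoned that a formyl group on the indole would behave like a vinylogous amide. The methoxy group should add further donation. Attack should lose this conjugation, which would raise the barrier and move the transition state later. The forecaster concluded that the carbon-carbon bond would be fairly advanced at the transition state. The forecaster expected H5 to stand closer to O3 than to O5, because O3 should become strongly basic as the new bond formed. It reasoned that ordering the partners into a rigid cyclic arrangement would add free energy on top of the electronic barrier.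

For the energies, the zero is the complex of both partners, with gas-phase free energy (1 atm, 298 K, low modes treated after Grimme). OrbMol v2 (a neural network potential) yielded the energies and geometries. For this step the calculation arrives at a barrier that comes to 21.7 kcal/mol. The blind guess of 18.0 kcal/mol for the barrier turned out 3.7 kcal/mol too low. Alongside it stands a reaction energy of 10.7 kcal/mol from start to end of the path. Just one starting arrangement and conformer of the partners was followed.

The geometry comes next. GFN2-xTB supplied the bond orders, of Wiberg's kind. Around the enamine atoms the saddle point shows a bond order of 1.33 for C1-C9 in the transition state and a bond order of 1.44 for N4-C1. The oxygen atoms give a bond order of 1.33 for C11-O3 and a bond order of 1.32 for O5-C2.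

The new carbon-carbon bond comes with C11-C9 of length 1.56 Å in the path's last minimum. The saddle point has a bond order of 0.45 for C11-C9 in the transition state and a C11-C9 distance of 1.94 Å in the transition state. The guess of 1.90 Å for C11-C9 ended up 0.04 Å too short.

The proton remains. The two bonds to H5 show a bond order of 0.50 for H5-O5 and a bond order of 0.34 for O3-H5. Outside the saddle point, H5 has H5-O5 of length 0.98 Å at the reactant end of the path and an O3-H5 distance of 0.99 Å at the end of the path. H5-O5 in the transition state, 1.13 Å, is shorter than O3-H5, 1.27 Å. The forecaster's expectation that H5 would stand closer to O3 than to O5 did not hold. The blind forecast of 1.20 Å for O3-H5 in the transition state turned out 0.07 Å too short. The potential was fitted to ωB97M-V with def2-TZVPD. The energy of the saddle point was lowered by three tenths of a kcal/mol, to agree with DFT on related steps.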